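The bonds to be made and broken can be read from the labelled reaction `[H]/N=[C:6](C)/[N+:5](=[CH:4]\C)[C-:3](C)C>>[H]/N=[C:6](\C)[C:3](C)(C)/[N:5]=[CH:4]/C`: C3-C6 forms and C6-N5 breaks. The steps classed with this one are steps that start from one molecule, taken from a public data set and computed anew; they share one pattern of bonds with it: a carbon-carbon bond forms and a carbon-nitrogen bond breaks. Of a structure only the changing bonds, and which of them have an atom in common, decide on membership; 10 non-hydrogen atoms is the largest member's size.

What is the starting molecule? It is an azomethine ylide. N5 carries the formal positive charge and is double-bonded to C4, which bears one hydrogen and one methyl group. C3, bonded to N5, carries the formal negative charge and two methyl groups. The third substituent on N5 is C6, an imine carbon with a methyl group and a double bond to a nitrogen that bears hydrogen.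

What shifts in the step? C6, with its methyl group and its imine nitrogen, passes from N5 to the neighbouring C3. Three of the four labelled atoms form a ring at the saddle point, and the other labelled atom lies outside it.

What is new in the product? It is a neutral open chain with two imine groups. C3 now bears C6, N5 and its two methyl groups, and N5, free of formal charge, bears C3 and C4 alone.

The geometries come from B3LYP-D3(BJ)/def2-SVP; the barriers, electronic energies in the gas phase, count from the minimum at the reactant end of the path.

From M06-2X/def2-TZVP to ωB97M-V/def2-TZVP this step's barrier goes from 21.8 kcal/mol to 21.9 kcal/mol: by +0.1 kcal/mol. That move has a median of -0.4 kcal/mol in its class (155 steps computed alike) and runs from -1.3 kcal/mol to +1.2 kcal/mol in eight of ten: this step lies inside that span. In the median the class hardly moves, by -0.4 kcal/mol: what matters is the allowance; take the barrier at M06-2X/def2-TZVP of a next step computed alike and add the median of its class; the barrier at ωB97M-V/def2-TZVP should lie within 1.6 kcal/mol of that: of the steps counted, eight of ten or more bear that out. With nothing added this step's barriers at M06-2X/def2-TZVP and at ωB97M-V/def2-TZVP lie 0.1 kcal/mol apart; adding the median gives 21.4 kcal/mol and leaves 0.5 kcal/mol: within the allowance; on this step the median added makes the miss larger, not smaller. This step belongs to the 155 steps counted.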